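The forecaster could see the drawn structures, the bonds that change, the level and the medium, and it could see no number of the calculation. The step as drawn is `C[Se@@:8](=[O:1])[CH2:9]/[CH:6]=[CH:7]/C(F)(F)F>>C[Se:8][O:1][C@H:7](C(F)(F)F)[CH:6]=[CH2:9]`. The step drawn here, read from left to right, is a [2,3]-sigmatropic rearrangement of an allylic sulfoxide or selenoxide (the Mislow-Evans type). On the left, Se8 carries a methyl group, a double bond to O1 and a single bond to the methylene carbon C9. That carbon is joined to C6, and C6 is joined by a double bond to C7, which bears the trifluoromethyl group. On the right, O1 stands between Se8 and C7, the methyl group remains on selenium, and C9 has become the terminal carbon of a new double bond to C6. Reading the two sides against each other, C7-O1 forms and C9-Se8 breaks. C7-C6 drops to a single bond, C6-C9 rises to a double bond and Se8-O1 drops to a single bond. The reacting atoms O1, Se8, C9, C6 and C7 make up a ring of five atoms at the transition state.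

The forecaster reasoned from the selenium end of the molecule. It thought that the selenium-carbon bond was long and weak, and that soft, polarizable selenium would let the bond to C9 stretch easily. The forecaster judged that the left side should lie high in energy relative to the right side. It reasoned that a strong bond from oxygen to carbon would be the gain on the product side. The forecaster inferred that this driving force should make the step an easy one. It also concluded that the transition state should come early, with the carbon-oxygen bond only partly formed and the selenium-carbon bond only modestly stretched. The forecaster then turned to the trifluoromethyl group on C7, which it thought would work against the step. It reasoned that some positive character would build at the carbon receiving oxygen, and that a strongly electron-withdrawing group would be unwelcome there. That group was expected to add somewhat to the barrier of an otherwise easy step. From this reasoning the forecaster derived one figure for the barrier and one distance for each of the two bonds that form or break, both distances belonging to an early transition state.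

The first question is the height of the climb. Energies are given in electronic energy at ωB97M-V/def2-TZVP//B3LYP-D3(BJ)/def2-SVP in the gas phase and a barrier is counted from the minimum at the reactant end of the path, unless something else is named. The calculation arrives at a 17.8 kcal/mol barrier in electronic energy above the minimum at the reactant end of the path at ωB97M-V/def2-TZVP//B3LYP-D3(BJ)/def2-SVP in the gas phase. The blind forecast of 15.0 kcal/mol for the barrier in electronic energy above the minimum at the reactant end of the path at ωB97M-V/def2-TZVP//B3LYP-D3(BJ)/def2-SVP in the gas phase proved 2.8 kcal/mol too low. The two ends of the path are separated by a reaction energy of -14.9 kcal/mol in electronic energy between the minima at the two ends of the path at ωB97M-V/def2-TZVP//B3LYP-D3(BJ)/def2-SVP in the gas phase.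

Next comes the geometry of the saddle point, starting on the oxygen side of the ring. The optimised structure has a C7-O1 distance of 2.10 Å at the transition state, set against a C7-O1 distance of 1.42 Å at the product end of the path. The blind forecast of 2.05 Å for C7-O1 at the transition state proved 0.05 Å too short, which counts as a hit. The bond to selenium starts from a C9-Se8 distance of 2.03 Å at the reactant end of the path and reaches a C9-Se8 distance of 2.52 Å at the transition state. As to the selenium-carbon distance, the forecast of 2.35 Å for C9-Se8 proved 0.17 Å too short.

How far have the bonds come at this point? By bond order is meant the Wiberg bond order in the IAO basis, by charge the IAO charge, at B3LYP-D3(BJ)/def2-SVP. The computed structure has C7-O1 with a bond order of 0.32 at the transition state and C9-Se8 with a bond order of 0.41. The allyl carbons and the selenium-oxygen link show C6-C9 with a bond order of 1.43, C7-C6 with a bond order of 1.48 and Se8-O1 with a bond order of 1.18. Selenium carries 1.10 e on Se8 at the reactant end of the path and 0.77 e on Se8 at the transition state. Its oxygen partner carries -0.86 e on O1 at the reactant end of the path and -0.70 e on O1 at the transition state. In terms of progress, C7-O1 has made 32% of its change in bond order, and C9-Se8 has made 49% of its change in bond order. On average the two forming and breaking bonds stand at 41% of their change in bond order, and the step has a synchronicity of 0.79 at the transition state. The blind forecast that the transition state would be early does not hold: this is a central transition state.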